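`COCC(COC)[S@H+:1][Si-:9](C)C`

Si9-H1 has to be made and S1-H1 has to be broken in `COCC(COC)[S@H+:1][Si-:9](C)C>>COCC(COC)[S:1][SiH:9](C)C`.

As drawn, from left to right, this step is a shift of a hydrogen from sulfur to silicon in the Lewis adduct of a silylene with a single thiol molecule, the second half of the insertion into the S-H bond, computed in the gas phase.

What does the reactant hold at its reacting atoms? S1 bears a formal positive charge and three single bonds: to H1, to Si9, and to a methine carbon that carries two methoxymethyl groups. Si9 bears a formal negative charge and three single bonds as well: to S1 and to two methyl groups. The two formal charges stand on directly bonded atoms.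

Where does the hydrogen start, and where does it end up? H1 starts on S1, one bond away from Si9, the atom that receives it. It passes between two atoms that are already bonded to each other.

What is new in the product? The new Si9-H1 bond gives Si9 four single bonds, H1 among them, and Si9 carries no formal charge. S1 now has two single bonds, to the methine carbon and to Si9, and is neutral as well.

The geometries come from B3LYP-D3(BJ)/def2-SVP; the barriers, electronic energies in the gas phase, count from the reactant at its lowest located minimum. At B3LYP-D3(BJ)/def2-SVP this step's barrier is 13.6 kcal/mol, at B3LYP-D3(BJ)/def2-TZVP 13.8 kcal/mol: a move by +0.2 kcal/mol. In its class 141 steps are computed alike, median move +1.1 kcal/mol; eight of ten moves range from +0.3 kcal/mol to +1.5 kcal/mol: this step lies under the lower end of that span. The class's median added to the barrier at B3LYP-D3(BJ)/def2-SVP estimates the barrier at B3LYP-D3(BJ)/def2-TZVP for a next step computed alike, 0.8 kcal/mol being the allowance: the sum lay that near in eight of ten or more of the steps counted. Taken as it is, this step's barrier at B3LYP-D3(BJ)/def2-SVP misses the one at B3LYP-D3(BJ)/def2-TZVP by 0.2 kcal/mol; the sum with the median, 14.7 kcal/mol, is 0.9 kcal/mol off, outside the allowance; on this step the median added makes the miss larger, not smaller. This step is one of the 141 steps counted.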